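Here are the two partners and the ring they give: `Clc1cccc(/[CH:2]=[S+:6]/[O-:4])c1.C[C:1]#[C:9]CC#N>>C[C:1]1=[C:9](CC#N)[C@@H:2](c2cccc(Cl)c2)[S:6][O:4]1`. On the sulfine, C2 carries one hydrogen and a meta-chlorophenyl group and is double-bonded to S6, which also holds O4. On the alkyne, C1 carries a methyl group and C9 carries a cyanomethyl group. In the product, C2-C9 and O4-C1 are new bonds, C2-S6 drops to a single bond, and C9-C1 stands as the double bond of the ring. The ring as drawn holds five atoms: C1, C9, C2, S6 and O4.

As drawn, from left to right, this step is a 1,3-dipolar cycloaddition of a sulfine (a thiocarbonyl oxide) to an alkyne.

From these structures one would expect the alkyne to be a sluggish partner, since neither of its ends should be strongly polarized. The forecaster reasoned that the meta-chlorophenyl group would have to twist out of conjugation as C2 pyramidalizes, and that this would add somewhat to the barrier. The forecaster expected a barrier characteristic of an unactivated addition with a stabilized dipole. For the overall energy, the forecaster reasoned that trading a triple bond for a double bond and two new single bonds should pay handsomely. It also reasoned that the weak sulfur-oxygen single bond and the lost conjugation of the sulfine should take some of that back. The forecaster expected a clearly favourable reaction that would stop short of extreme.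

Now to the calculation: what follows is electronic energy at ωB97M-V/def2-TZVP on geometries from B3LYP-D3(BJ)/def2-SVP in the gas phase wherever nothing else is named, with each barrier counted from the separated molecules. This step faces a 17.7 kcal/mol barrier in electronic energy above the separated molecules at ωB97M-V/def2-TZVP//B3LYP-D3(BJ)/def2-SVP in the gas phase. As for its height, the blind forecast of 22.0 kcal/mol for the barrier in electronic energy above the separated molecules at ωB97M-V/def2-TZVP//B3LYP-D3(BJ)/def2-SVP in the gas phase came out 4.3 kcal/mol too high.

Another starting point for the count gives a 24.1 kcal/mol barrier in electronic energy above the complex of the two partners at ωB97M-V/def2-TZVP//B3LYP-D3(BJ)/def2-SVP in the gas phase. How far apart do the two zeros lie? Counted from the complex of the two partners the barrier in electronic energy at B3LYP-D3(BJ)/def2-SVP in the gas phase is 9.6 kcal/mol higher than counted from the separated molecules. The depth of the complex is no sharp number here: in a double-zeta basis close partners borrow each other's basis functions, and that lowers both the complex and the transition state by a few kcal/mol against the separated molecules.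

Now keep the same structures and change only the way the energy is worked out. The barrier in electronic energy above the separated molecules in the gas phase, always with the saddle point and the minima on both sides as optimised at B3LYP-D3(BJ)/def2-SVP, comes to 8.0 kcal/mol at B3LYP-D3(BJ)/def2-SVP, 7.7 kcal/mol at PBE0-D3(BJ)/def2-SVP, 14.6 kcal/mol at PBE0-D3(BJ)/def2-TZVP, 20.3 kcal/mol at ωB97X-D/def2-TZVP and 17.7 kcal/mol at ωB97M-V/def2-TZVP. Read as shifts, in electronic energy in the gas phase, the change from B3LYP-D3(BJ)/def2-SVP to PBE0-D3(BJ)/def2-SVP//B3LYP-D3(BJ)/def2-SVP moves the barrier, counted from the separated molecules, by 0.3 kcal/mol, which counts as about the same. Likewise, in electronic energy in the gas phase, the change from B3LYP-D3(BJ)/def2-SVP to PBE0-D3(BJ)/def2-TZVP//B3LYP-D3(BJ)/def2-SVP raises the barrier, counted from the separated molecules, by 6.6 kcal/mol. In the same way, in electronic energy in the gas phase, the change from B3LYP-D3(BJ)/def2-SVP to ωB97X-D/def2-TZVP//B3LYP-D3(BJ)/def2-SVP raises the barrier, counted from the separated molecules, by 12.3 kcal/mol.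

Where does the step lead once the ring has closed? The step has a -48.0 kcal/mol reaction energy in electronic energy between the minima at the two ends of the path at ωB97M-V/def2-TZVP//B3LYP-D3(BJ)/def2-SVP in the gas phase. It also shows a -54.0 kcal/mol reaction energy in electronic energy between the minima at the two ends of the path at B3LYP-D3(BJ)/def2-SVP in the gas phase. The two sides show a -55.8 kcal/mol reaction energy in electronic energy between the separate, relaxed molecules of the two sides at ωB97M-V/def2-TZVP//B3LYP-D3(BJ)/def2-SVP in the gas phase. The blind forecast of -30.0 kcal/mol for the reaction energy in electronic energy between the separate, relaxed molecules of the two sides at ωB97M-V/def2-TZVP//B3LYP-D3(BJ)/def2-SVP in the gas phase came out 25.8 kcal/mol too high.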